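Notes to self, groups at the reacting atoms in `CC(C)(C)[C:10]1=[CH:3][C@:11]2(F)[C:4](=O)[O:6][C@H:9]1[CH:2]=[CH:8]2>>O=[C:4]=[O:6].CC(C)(C)[c:10]1[cH:9][cH:2][cH:8][c:11](F)[cH:3]1`: C11 carries a fluorine and is bonded to C4, the carbonyl carbon of the ester bridge; C9 carries a hydrogen and is bonded to O6, the ring oxygen of that bridge; C10, next to C9, carries the tert-butyl group.

As drawn, from left to right, this step is a retro-Diels-Alder loss of carbon dioxide from the bicyclic adduct of a 2-pyrone and an alkyne.

Left side: one molecule, `CC(C)(C)[C:10]1=[CH:3][C@@:11]2(F)[CH:8]=[CH:2][C@@H:9]1[O:6][C:4]2=O`, a bicycle with C11 and C9 as bridgeheads, joined by three two-atom bridges: C4 and O6, C3 and C10, C8 and C2. Right side: two molecules. `O=[C:4]=[O:6]` is carbon dioxide, built from C4, O6 and the carbonyl oxygen on C4. `CC(C)(C)[c:10]1[cH:9][cH:2][cH:8][c:11](F)[cH:3]1` is a benzene ring of six carbons with the tert-butyl group on C10, the fluorine on C11, and C3, bearing a hydrogen, between them. Two bonds break: C11-C4 and C9-O6. No pair of atoms that is unbonded on the left is bonded on the right. O6-C4 rises to a double bond. In the ring, C3-C10 and C8-C2 are drawn double on the left, C9-C10, C2-C9, C11-C8 and C11-C3 are drawn single there, and on the right each of them is drawn aromatic.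

The comparison is of electronic energies in the gas phase; reaction energies are differences between the separate, relaxed molecules of the two sides; the geometries come from B3LYP-D3(BJ)/def2-SVP and stay the same at both levels.

For this step the calculation gives a reaction energy of -47.2 kcal/mol at M06-2X/def2-TZVP and of -44.6 kcal/mol at ωB97M-V/def2-TZVP; the shift is +2.6 kcal/mol.

In this class, with 367 steps counted, the same change of level shifts the reaction energy by +2.7 kcal/mol in the median, by +2.4 kcal/mol to +3.2 kcal/mol in eight of ten; this step, one of those counted, lies inside that span.

Given a further step of the class, the estimate of the reaction energy at ωB97M-V/def2-TZVP is the value at M06-2X/def2-TZVP plus 2.7 kcal/mol, usually to within 0.5 kcal/mol (how far that span reaches from its median); such a margin covers the move from one level to the other and says nothing of the error left at the second.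

This step by the rule: -47.2 kcal/mol plus 2.7 kcal/mol comes to -44.5 kcal/mol, where ωB97M-V/def2-TZVP gives -44.6 kcal/mol; the difference, 0.1 kcal/mol, is inside the margin.

How often such an estimate holds was counted on some computed cases of the class; for further cases it may hold less often.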